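What can be read off the structures before any energy is asked for? In `COC(=O)[C:6](C#N)=[N+:7]=[N-:3]` the carbon C6 carries a methyl ester group and a cyano group, and it is joined through N7 to the terminal nitrogen N3. In `CS[CH:5]=[CH2:4]` the carbon C5 carries a methylthio group, while C4 is an unsubstituted methylene end. Two bonds form, C6-C5 and N3-C4, so a ring closes in `COC(=O)[C@@:6]1(C#N)[N:7]=[N:3][CH2:4][C@H:5]1SC`, with ester and cyano group on a quaternary carbon next to the carbon that bears sulfur.

How high should the saddle point lie? The forecaster reasoned that the two groups on C6 would leave the diazo partner poor in electrons. It reasoned that sulfur would push electron density toward C4. The forecaster concluded that this pairing should bring the barrier down against that of a plain alkene. For the reaction energy the forecaster expected a strongly downhill ring closure. It thought that the lost stabilisation of the diazo partner and the packed quaternary carbon would take something back.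

Before any number, the convention has to be known: energies are given in electronic energy at ωB97M-V/def2-TZVP//B3LYP-D3(BJ)/def2-SVP in the gas phase, unless something else is named, and a barrier is counted from the separated molecules. The calculation then gives a barrier of 21.0 kcal/mol in electronic energy above the separated molecules at ωB97M-V/def2-TZVP//B3LYP-D3(BJ)/def2-SVP in the gas phase. On the height of the climb, the blind forecast of 12.0 kcal/mol for the barrier in electronic energy above the separated molecules at ωB97M-V/def2-TZVP//B3LYP-D3(BJ)/def2-SVP in the gas phase was 9.0 kcal/mol too low. The ring closure comes with a reaction energy of -26.9 kcal/mol in electronic energy between the separate, relaxed molecules of the two sides at ωB97M-V/def2-TZVP//B3LYP-D3(BJ)/def2-SVP in the gas phase. The blind forecast of -30.0 kcal/mol for the reaction energy in electronic energy between the separate, relaxed molecules of the two sides at ωB97M-V/def2-TZVP//B3LYP-D3(BJ)/def2-SVP in the gas phase was 3.1 kcal/mol too low.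

What does each further kind of energy do to the same saddle point? With the vibrations at rest, going from electronic energy to electronic energy with zero-point energy at B3LYP-D3(BJ)/def2-SVP in the gas phase raises the barrier, counted from the separated molecules, by 1.2 kcal/mol. One kind further, going from electronic energy to enthalpy at B3LYP-D3(BJ)/def2-SVP in the gas phase moves the barrier, counted from the separated molecules, by 0.6 kcal/mol, which counts as about the same. The next quotation is a barrier of 35.6 kcal/mol in free energy (harmonic, 1 atm) above the separated molecules at ωB97M-V/def2-TZVP//B3LYP-D3(BJ)/def2-SVP in the gas phase. With the low modes treated differently the optimised structures yield a barrier of 36.2 kcal/mol in free energy (low modes after Grimme, 1 atm) above the separated molecules at ωB97M-V/def2-TZVP//B3LYP-D3(BJ)/def2-SVP in the gas phase. Which concentration does a free energy refer to? The standard state for dissolved species is a concentration of one mole per litre for each of them, in place of the pressure of one atmosphere used for a gas. On that footing stands a barrier of 33.7 kcal/mol in free energy (harmonic, 1 M) above the separated molecules at ωB97M-V/def2-TZVP//B3LYP-D3(BJ)/def2-SVP in the gas phase.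

From where is the count made? The two partners form a complex, and from it the same saddle point shows a barrier of 28.0 kcal/mol in electronic energy above the complex of the two partners at ωB97M-V/def2-TZVP//B3LYP-D3(BJ)/def2-SVP in the gas phase.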